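`FC(F)[C@@H:8]([CH2:4][CH:2]=[CH2:7])[CH:3]=[CH2:6]`

Let us start with the two bonds at stake: C7-C6 has to form and C4-C8 has to break, and you can see both in the reaction as drawn, `FC(F)[C@@H:8]([CH2:4][CH:2]=[CH2:7])[CH:3]=[CH2:6]>>FC(F)/[CH:8]=[CH:3]\[CH2:6][CH2:7][CH:2]=[CH2:4]`. What does the reactant give you to work with? C8 is a stereocentre with one hydrogen and three carbon groups on it: the difluoromethyl group, a vinyl group made of C3 and C6, and an allyl group running from C4 through C2 to C7. Now set the difluoromethyl group aside for a moment and walk along the carbons C6, C3, C8, C4, C2, C7. You meet a double bond, three single bonds and another double bond, and C4-C8 is the middle one of the three single bonds. That is the skeleton of a Cope rearrangement. C6 and C7 are both methylene ends, each with a double bond to its neighbour. Where can a new bond go? C7-C6 forms between those two ends, and C4-C8 breaks in the same step.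

Now count the valences. What repairs C4, which has lost its bond to C8? C2-C4 rises to a double bond, and C7-C2 drops to a single bond. On the other side, C8-C3 rises to a double bond, and C3-C6 drops to a single bond.

Read the product with that in mind. C4 is the methylene end of a new vinyl group, with C2 as its other carbon. C8 and C3 now share a double bond, drawn cis, with the difluoromethyl group on C8 and the chain on C3. C8 has kept that group, but it is a stereocentre no longer. C6 and C7 are two methylene carbons in a row. Both ends of the path are open chains. At the saddle point, though, the reacting atoms form a ring of six atoms, and its shape is a boat. What does it cost to reach that boat?

No structure was relaxed in a solvent: each number there rests on single points at the gas-phase geometries and is set against the gas phase; energies are electronic, at B3LYP-D3(BJ)/def2-SVP, the barrier counted from the minimum at the reactant end of the path; 0.5 kcal/mol or less counts as about the same. The calculation finds a barrier of 40.7 kcal/mol in the gas phase for this rearrangement. Acetonitrile lowers the barrier by 0.9 kcal/mol in the conductor-like model and lowers it by 1.2 kcal/mol in SMD. Toluene lowers the barrier by 0.5 kcal/mol in the conductor-like model and lowers it by 0.6 kcal/mol in SMD: the first counts as about the same as in the gas phase. Acetonitrile and toluene leave the barrier about where the other does, 0.4 kcal/mol apart, both in the conductor-like model. By charge is meant the IAO charge. The labelled atoms are the six carbons C6, C3, C8, C4, C2 and C7 as drawn, and at them C7-C6 forms, C4-C8 breaks, C2-C4 and C8-C3 rise to double bonds, and C7-C2 and C3-C6 drop to single bonds. The labelled atoms bear about as much charge, whatever its sign, at the transition state as at the reactant end of the path. Take 100 steps computed alike whose labelled atoms bear about as much charge, signs aside, at the transition state: acetonitrile in the conductor-like model lowers the barrier in 55 of them, leaves it about the same in 33 and raises it in 12; this step is among the 55 with the lower barrier; in SMD acetonitrile lowers this step's barrier. On the same geometries the more reliable ωB97M-V/def2-TZVP gives this step a gas-phase barrier of 47.9 kcal/mol.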